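Let us start with what is drawn on the board, `COC(OC)/[CH:1]=[CH:7]\[O:6][CH2:2]/[CH:4]=[CH:9]/C`. C1 carries the dimethoxymethyl group and is doubly bonded to C7. C7 is bonded to O6, and O6 to the methylene C2. C2 is joined to C4, and C4 is doubly bonded to C9, which carries a methyl group. To reach `COC(OC)[C@H:1]([C@H:9](C)[CH:4]=[CH2:2])[CH:7]=[O:6]`, C1-C9 forms and O6-C2 breaks. C7-O6 rises to a double bond and C2-C4 rises to a double bond. C1-C7 drops to a single bond and C4-C9 drops to a single bond. At the transition state the reacting atoms form a ring of six atoms, a chair.

How high is the climb, judged from the structures alone? The forecaster reasoned from the unsubstituted allyl vinyl ether as its reference point. It reasoned that the acetal carbon next to C1 should stabilise the character developing at C1. The methyl group on C9 was expected to do the same for the allyl terminus. The forecaster mistakenly thought that both groups could take pseudo-equatorial places in the chair, though the Z geometry of C1-C7 holds the acetal group pseudo-axial, and on that premise it argued that the barrier should come out somewhat under the parent value. For the reaction energy, the forecaster argued that trading a carbon-carbon pi bond and a carbon-oxygen sigma bond for a carbonyl and a carbon-carbon sigma bond should release energy. It thought that the terminal alkene would cost something against the internal alkene and the enol ether, and that the aldehyde beside the acetal would give some of it back.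

Before any energy goes on the board we fix our convention: unless something else is named, an energy here is an electronic energy at ωB97M-V/def2-TZVP on geometries from B3LYP-D3(BJ)/def2-SVP in the gas phase, and a barrier is counted from the reactant at its lowest located minimum. For this saddle point we write down a 30.8 kcal/mol barrier in electronic energy above the reactant at its lowest located minimum at ωB97M-V/def2-TZVP//B3LYP-D3(BJ)/def2-SVP in the gas phase. The blind forecast of 26.0 kcal/mol for the barrier in electronic energy above the reactant at its lowest located minimum at ωB97M-V/def2-TZVP//B3LYP-D3(BJ)/def2-SVP in the gas phase lies 4.8 kcal/mol under the calculated value.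

Now the starting point of the count. Beside that entry we write, for the same saddle point, a 29.9 kcal/mol barrier in electronic energy above the minimum at the reactant end of the path at ωB97M-V/def2-TZVP//B3LYP-D3(BJ)/def2-SVP in the gas phase.

Next we keep the geometries and vary the level: on the geometries optimised at B3LYP-D3(BJ)/def2-SVP, the saddle point's and those of the minima on both sides, the barrier in electronic energy above the reactant at its lowest located minimum in the gas phase comes to 24.5 kcal/mol at B3LYP-D3(BJ)/def2-SVP, 30.4 kcal/mol at M06-2X/6-311+G(d,p), 31.8 kcal/mol at M06-2X/def2-TZVP, 29.9 kcal/mol at ωB97X-D/6-311+G(d,p) and 30.8 kcal/mol at ωB97M-V/def2-TZVP. Against the geometry's own level we note the shifts one at a time. In electronic energy in the gas phase, the change from B3LYP-D3(BJ)/def2-SVP to ωB97X-D/6-311+G(d,p)//B3LYP-D3(BJ)/def2-SVP raises the barrier, counted from the reactant at its lowest located minimum, by 5.4 kcal/mol. In electronic energy in the gas phase, the change from B3LYP-D3(BJ)/def2-SVP to M06-2X/6-311+G(d,p)//B3LYP-D3(BJ)/def2-SVP raises the barrier, counted from the reactant at its lowest located minimum, by 5.9 kcal/mol. In electronic energy in the gas phase, the change from B3LYP-D3(BJ)/def2-SVP to M06-2X/def2-TZVP//B3LYP-D3(BJ)/def2-SVP raises the barrier, counted from the reactant at its lowest located minimum, by 7.3 kcal/mol.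

That leaves the two ends of the step, for which the calculation finds a reaction energy of -17.8 kcal/mol in electronic energy between the separate, relaxed molecules of the two sides at ωB97M-V/def2-TZVP//B3LYP-D3(BJ)/def2-SVP in the gas phase. The blind forecast of -18.0 kcal/mol for the reaction energy in electronic energy between the separate, relaxed molecules of the two sides at ωB97M-V/def2-TZVP//B3LYP-D3(BJ)/def2-SVP in the gas phase lies 0.2 kcal/mol under the calculated value and counts as a hit.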